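The bond to make in `C[C:7]#[N+:2][N-:8][C:3](CC#N)=[CH2:1]>>C[C:7]1=[N:2][N:8]=[C:3](CC#N)[CH2:1]1` is C7-C1, and no bond has to break outright. Note to self on the reactant: it is an open chain with formal charges, N2 positive and N8 negative, and the chain from C7 to C1 runs through N2, N8 and C3. At one end sits C7, triply bonded to N2 and carrying a methyl group. N8 is singly bonded to C3, and C3 is doubly bonded to C1, a bare methylene end with two hydrogens. C3 also carries a cyanomethyl group. Now the changes: C7-C1 forms between the two ends of the chain. In the same step, C7-N2 drops to a double bond, N8-C3 rises to a double bond, and C3-C1 drops to a single bond. The product is a neutral five-membered ring with two adjacent nitrogens. The formal charges are gone, and its one ring carbon with hydrogens is the methylene carbon.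

As drawn, this reaction is a 1,5-electrocyclisation of an N-vinyl nitrile imine; a card (the numbers of one class's reactions, counted together) of that class is counted over 36 such reactions that we have computed ourselves; all of them start from an N-vinyl nitrile imine with methyl on the nitrile carbon and a group on the vinyl carbon that bears nitrogen. The level is ωB97M-V/def2-TZVP//B3LYP-D3(BJ)/def2-SVP in the gas phase, the energies are electronic, and a barrier counts from the minimum at the reactant end of the path. The card's barriers: median 14.4 kcal/mol; eight in ten from 12.4 kcal/mol to 15.4 kcal/mol. As an estimate for a member left out, the median of the others has a mean absolute error of 0.9 kcal/mol; for 86% of the members it lies within two kcal/mol. For this reaction the estimate, the median of the other members, is 14.3 kcal/mol. The barrier that the calculation finds for this reaction is 16.1 kcal/mol. That lies over the upper end of the span of the card's middle eight tenths. The estimate came out 1.8 kcal/mol too low, a miss larger than the card's mean error of 0.9 kcal/mol. At the saddle point, for C7-C1 eight of ten of the card's reactions have 2.40 Å to 2.48 Å, the card estimates 2.42 Å, and the calculation gives 2.38 Å.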